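In the reaction `C[C:2](=[CH2:8])[C:4](F)=[CH2:6].COC(=O)[CH:3]=[O:5]>>COC(=O)[C@@H:3]1[CH2:8][C:2](C)=[C:4](F)[CH2:6][O:5]1` two bonds form, C8-C3 and C6-O5, and the drawing shows them closing a six-membered ring. One partner is a diene that carries a methyl group and a fluorine on its two inner carbons. The other is an aldehyde whose carbonyl group sits next to a methyl ester. For the starting point of the numbers, where the path begins, the two partners lie side by side in one complex.

In the order reactant end of the path, transition state, product end, the bonds that change have these Wiberg orders (IAO basis, at B3LYP-D3(BJ)/def2-SVP): C8-C3 0.01, 0.47, 0.98; C6-O5 0.00, 0.36, 0.97; C2-C4 1.05, 1.35, 1.79; C8-C2 1.84, 1.37, 1.00; C4-C6 1.84, 1.44, 1.00; C3-O5 1.94, 1.43, 0.96.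

The transition state has a single imaginary frequency of 535i cm-1; of the stretching of the two forming bonds in that mode C8-C3 makes up the largest share, 62%.

In e, and once more in the order reactant end of the path, transition state, product end, the labelled atoms bear these IAO charges, at B3LYP-D3(BJ)/def2-SVP: C8 -0.29, -0.27, -0.25; C2 0.01, 0.04, -0.04; C4 0.27, 0.26, 0.24; C6 -0.33, -0.17, -0.06; C3 0.22, 0.10, 0.05; O5 -0.33, -0.43, -0.39.

C3 is the aldehyde carbon, bonded to the ester group on one side and to O5 on the other, and among the labelled atoms C3 has become more negative by 0.12 e on the way to the transition state, more than any other. C6 is the methylene end of the diene next to the fluorine-bearing carbon C4, the end that meets the aldehyde oxygen, and among the labelled atoms C6 has become more positive by 0.16 e on the way to the transition state, more than any other.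

The Wiberg orders of an atom's own changing bonds, summed at the reactant end of the path, then at the transition state, then at the product end: C3 (C8-C3 and C3-O5): 1.95, 1.90, 1.94, with less than 0.10 between the three; C6 (C6-O5 and C4-C6): 1.84, 1.80, 1.97, with a value at the transition state that is neither its lowest nor its highest by as much as 0.10.

For the endo approach of the aldehyde to the diene, with the six reacting atoms in one ring, the calculation gives a barrier in electronic energy above the separated molecules at ωB97M-V/def2-TZVP//B3LYP-D3(BJ)/def2-SVP in the gas phase that comes to 19.2 kcal/mol.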